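What happens in this cycloaddition when the methoxymethyl group on the alkene is replaced by a pentafluoroethyl group?

Let us begin with what stays the same. Both reactions use the same partner, `CC/[CH:3]=[N+:5](/C)[O-:1]`, and both bring it to an alkene with a terminal methylene end. The alkene is `COC[CH:7]=[CH2:9]` in one reaction and `FC(F)(F)C(F)(F)[CH:7]=[CH2:9]` in the other. As drawn, the methoxymethyl reaction is `CC/[CH:3]=[N+:5](/C)[O-:1].COC[CH:7]=[CH2:9]>>CC[C@H:3]1[N:5](C)[O:1][CH2:9][C@H:7]1COC`, and the pentafluoroethyl reaction is `CC/[CH:3]=[N+:5](/C)[O-:1].FC(F)(F)C(F)(F)[CH:7]=[CH2:9]>>CC[C@H:3]1[N:5](C)[O:1][CH2:9][C@H:7]1C(F)(F)C(F)(F)F`.

In both, C3-C7 forms and O1-C9 forms, and a five-membered ring closes through C3, N5, O1, C9 and C7. C3-N5 drops to a single bond, and C7-C9 drops to a single bond.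

The one change is the group on C7, and C7 is itself an atom that takes on a new bond in this step. That leaves some open questions. How high is the barrier in each member? How far has each new bond come at the transition state? Where does each reaction end?

A word on the energies: the level is ωB97M-V/def2-TZVP//B3LYP-D3(BJ)/def2-SVP in the gas phase, the energies are given in electronic energy and a barrier is counted from the separated molecules, unless something else is named. The members are compared by their exo transition states, and the endo ones are left out. For the barrier, from the methoxymethyl member to the pentafluoroethyl member the barrier in electronic energy above the separated molecules at ωB97M-V/def2-TZVP//B3LYP-D3(BJ)/def2-SVP in the gas phase goes down by 4.2 kcal/mol, from 15.9 kcal/mol to 11.7 kcal/mol.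

Now to the transition states. C7 bears the changed group. The bond to ask about next is C3-C7, and then O1-C9, at the other end of the alkene. To compare their progress, note that bond orders are Wiberg bond orders in the IAO basis, at B3LYP-D3(BJ)/def2-SVP. In the calculation, the two members are about the same in the mean share of their change in bond order that the two forming bonds have made, the share of its change in bond order that C3-C7 has made, the share of its change in bond order that O1-C9 has made and the synchronicity, all at the transition state.

Look again at the two new bonds in one member: O1-C9 and C3-C7 are about equally far along at the transition state of the pentafluoroethyl member. As for the place of the saddle point on the path, the transition state is early in both members.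

Where does each reaction end? Comparing the two sides, the reaction energy in electronic energy between the separate, relaxed molecules of the two sides at ωB97M-V/def2-TZVP//B3LYP-D3(BJ)/def2-SVP in the gas phase for the methoxymethyl member, -32.1 kcal/mol, and that for the pentafluoroethyl member, -31.7 kcal/mol, are about the same.

A second pair of barriers completes the account: the barrier in electronic energy above the separated molecules at B3LYP-D3(BJ)/def2-SVP in the gas phase for the methoxymethyl member, 10.6 kcal/mol, is higher than that for the pentafluoroethyl member, 5.5 kcal/mol.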